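The forecaster could see the structures of the two reactants and the product, the bonds that change, the level and the medium; it could see no number of the calculation. The step as drawn is `Fc1ccccc1[C:4]#[N+:6][S-:5].CC(C)(C)[C:1]#[CH:9]>>CC(C)(C)[c:1]1[s:5][n:6][c:4](-c2ccccc2F)[cH:9]1`. The step drawn here, read from left to right, is a 1,3-dipolar cycloaddition of a nitrile sulfide to an alkyne. Partner A is `Fc1ccccc1[C:4]#[N+:6][S-:5]`, which bears C4, S5 and N6, and partner B is `[CH:9]#[C:1]C(C)(C)C`, which bears C1 and C9.

In partner A, N6 stands between C4 and S5. A triple bond joins C4 to N6, and a single bond joins N6 to S5. N6 bears the formal positive charge and S5 the formal negative charge. C4 also carries a phenyl ring with a fluorine on the neighbouring ring position. In partner B, a triple bond joins C1 to C9; C9 bears a hydrogen and C1 bears the tert-butyl group. Two bonds form, C4-C9 and S5-C1. The product contains a five-membered ring that holds one sulfur, one nitrogen and three carbons.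

The forecaster reasoned that the two ends of the dipole would differ strongly. The forecaster pictured C4 as the electrophilic end and C9 as the accessible and nucleophilic site of the alkyne. C4-C9 should therefore be the short distance at the transition state. S5-C1 was thought to be the long one, because a carbon-sulfur bond should be long by nature and because the tert-butyl group on C1 should press against the sulfur. A clear gap between the two distances was expected. The forecaster reasoned that gaining the ring of the product would make the step strongly exothermic. It concluded that the transition state should be early and that both forming bonds should still be long. The forecaster judged that a reactive and short-lived dipole should face a small orbital gap to the alkyne. The tert-butyl group should add to the barrier slightly through its contact with the sulfur. The forecaster reasoned from these points to a single figure for the barrier above the complex of the two partners.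

The calculated path comes next. The path has a single stage. The optimised transition state has C4-C9 measuring 2.24 Å at the transition state. For this distance, the forecast of 2.25 Å for C4-C9 came out 0.01 Å too long, which counts as a hit. Across the other pair of termini the saddle point has S5-C1 measuring 2.91 Å. The forecast of 2.65 Å for S5-C1 came out 0.26 Å too short. The closed ring has C4-C9 measuring 1.44 Å at the product end of the path and S5-C1 measuring 1.74 Å.

The bonding comes next. By bond order is meant the Wiberg bond order in the IAO basis, by charge the IAO charge, at B3LYP-D3(BJ)/def2-SVP. How far have the bonds come at the saddle point? The two forming bonds show a C4-C9 bond order of 0.25 at the transition state and an S5-C1 bond order of 0.19. The bonds drawn triple in the partners show a C4-N6 bond order of 2.15 and a C9-C1 bond order of 2.62. The two partners carry a net charge of 0.01 e on partner A at the transition state and a net charge of -0.01 e on partner B at the transition state. The pair of forming bonds has a synchronicity of 0.88 at the transition state. C4-C9 has made 20% of its change in bond order at the transition state, and S5-C1 has made 16% of its change in bond order. On average the two forming bonds stand at 18% of their change in bond order. The blind forecast that the transition state would be early holds: the saddle point is early.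

The energy of the step remains. The level is ωB97M-V/def2-TZVP//B3LYP-D3(BJ)/def2-SVP in the gas phase and the energies are given in electronic energy, unless something else is named; a barrier is counted from the complex of the two partners. From one end of the path to the other the calculation yields a -79.0 kcal/mol reaction energy in electronic energy between the minima at the two ends of the path at ωB97M-V/def2-TZVP//B3LYP-D3(BJ)/def2-SVP in the gas phase. Reaching the saddle point from the separated molecules means deforming both partners and letting them interact. The 12.8 kcal/mol of electronic energy to distort partner A, the 8.4 kcal/mol of electronic energy to distort partner B and the electronic interaction energy of -14.5 kcal/mol between them add up to the barrier of 6.7 kcal/mol in electronic energy above the separated molecules at B3LYP-D3(BJ)/def2-SVP in the gas phase. Starting from the complex, the step faces a barrier in electronic energy above the complex of the two partners at ωB97M-V/def2-TZVP//B3LYP-D3(BJ)/def2-SVP in the gas phase that comes to 17.1 kcal/mol. The blind forecast of 14.0 kcal/mol for the barrier in electronic energy above the complex of the two partners at ωB97M-V/def2-TZVP//B3LYP-D3(BJ)/def2-SVP in the gas phase came out 3.1 kcal/mol too low.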